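I look at the drawing: `c1(CNC(C2(Cc3c(cccc3)C2)C[C@@]([O-:4])(OC)[NH+:2]2CCCC2)=O)oc2ccc(C)cc2c1.c1cc[nH:9][c:1](c1)=[O:3]>>O=C(NCc1oc2ccc(C)cc2c1)C1(Cc2ccccc2C1)C[C@](OC)([OH:4])[N:2]1CCCC1.c1ccc[c:1]([n:9]1)[OH:3]`

One carbon of the substrate carries four groups: a methoxy group, a methylene group, O4 with a formal negative charge, and N2 with a formal positive charge. N2 bears H2 and belongs to a saturated ring. In the pyridone, H9 sits on N9. Next to N9 stands C1, drawn with a double bond to O3.

Now I list the changes. O4-H9 forms and H2-O3 forms. N2-H2 breaks and N9-H9 breaks. So H9 leaves N9 for O4, and H2 leaves N2 for O3. In the products, the formal charges are gone.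

The drawing shows a proton relay through 2-pyridone that turns a zwitterionic tetrahedral adduct into the neutral form.

Two hydrogens change partners in this one step. I want answers to two questions. How far has each breaking bond stretched at the transition state? How close is each new partner?

I take the breaking bonds. N2-H2 at the saddle point, 1.12 Å, is shorter than N9-H9, 1.37 Å. Beside them I set N2-H2 measuring 1.05 Å at the path's start and N9-H9 measuring 1.04 Å at the start of the path.

Next, the forming bonds. H2-O3 in the transition state, 1.42 Å, is longer than O4-H9, 1.14 Å. For comparison I take O4-H9 measuring 1.00 Å at the path's product end and H2-O3 measuring 1.00 Å in the path's last minimum.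

Lengths are one measure, and I want a second. The bond orders are Wiberg values, by GFN2-xTB. For the breaking bonds I get N2-H2 with a bond order of 0.65 at the transition state and N9-H9 with a bond order of 0.34. For the forming bonds I get O4-H9 with a bond order of 0.53 and H2-O3 with a bond order of 0.24. What of O3 and C1? The computation gives O3-C1 with a bond order of 1.36.

Now I need the energy. How high is this step, and where does it finish?

The neural network potential OrbMol v2 provided both energies and geometries. Gas-phase electronic energy is meant, counted from the reactant-side minimum, where nothing else is named; at the reactant end the molecules lie together as one complex.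

The climb comes out as a barrier of 6.2 kcal/mol. Next I note a reaction energy that comes to 0.4 kcal/mol from start to end of the path, with the products together as one complex. The path began from a single initial conformer. The potential was built to copy ωB97M-V in def2-TZVPD. To agree with DFT on steps of this kind, the energy of the saddle point was lowered by three tenths of a kcal/mol.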